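You asked how tall the barrier is for the ring turn in this molecule: `[c:5]1([c:4](-[c:8]2[n:10]oc(-c3c[nH]cc3)[c:9]2/[CH:2]=[CH:11]\c2ccc(C(O)=O)cc2)[c:3](C([F:1])(F)F)ccc1)[Cl:7]`. Start at the carboxylic acid and cross its benzene ring to the opposite carbon, which carries the alkene C11-C2. C2 is bonded to C9 of an isoxazole ring, and that ring also carries a pyrrole ring on the carbon bonded to its oxygen. Moving on from C9 around the isoxazole, the next atom is C8, and C8-C4 ties the isoxazole to another benzene ring. That bond is the moving part.

The motion is a biaryl-type turn through the plane. Around C8-C4, N10 is bare, C9 bears an alkene or imine carbon, C3 bears a trifluoromethyl group and C5 bears a chlorine. A second flat form, C9 beside C5, was left out. The forecast came first, made blind from the drawing, and the calculation followed. A neural network potential named OrbMol v2 produced the coordinates and energies.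

The forecaster saw the ring at C4 with both ortho positions filled and judged that it began almost perpendicular to the isoxazole, with the vinyl arm on C9 unable to fit beside either ortho group. The forecaster allowed a little tilt short of a right angle, reasoning that the ring's electron cloud could stack against that arm and that N10 was small. The chosen flat form looked like the harder of the two, with the large trifluoromethyl group pushed against C9 and its arm while chlorine met the lone pair of N10. The forecaster likened this to a heavily substituted biaryl. Relief seemed available, as the exocyclic bonds could splay, C8-C4 could stretch, both rings could bend, the vinyl arm could turn aside and the trifluoromethyl group could rotate past. Those motions trimmed the barrier in the forecaster's reckoning, yet it still looked tall.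

Now the calculation. The potential mimics ωB97M-V/def2-TZVPD. At the top C9 faces C3 and N10 faces C5. The dihedral angle C9-C8-C4-C5 measures 177° at the top. At the outset the angle between the two ring planes is about 65°, at the top 9°, at the finish about 75°. For the twist at the start the forecast came to 78°, about 13° too wide. Barriers start from the first minimum, as gas-phase electronic energy, except where stated. The path passes through a saddle point 29.8 kcal/mol above the start in electronic energy. The barrier comes from one initial conformer. On the barrier in electronic energy the forecaster said 26.0 kcal/mol, which is 3.8 kcal/mol too low. Your answer, then, is a free energy barrier of 30.2 kcal/mol at 298 K (Grimme's treatment of low modes). The molecule then faces a barrier of 27.2 kcal/mol in electronic energy for the way back. Counted from the start, the final form is 2.6 kcal/mol higher in electronic energy, and in free energy at 298 K the end lies at 1.4 kcal/mol against the start. On the edge where C9 faces C3, the closest contact at the top is H2···F1 at 2.41 Å, and where N10 passes C5, the nearest approach is N10···Cl7 at 2.72 Å. C8-C4 is 1.48 Å at the outset, 1.51 Å at the top and 1.48 Å at the finish. The angle C8-C4-C5 keeps the value 120° from start to end. C2-C9 turns as well on the way.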